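Groups at the reacting atoms, as drawn: in `[H]/[N:7]=[CH:8]\O`, formimidic acid, C8 bears a hydroxyl group and a hydrogen, N7 bears a hydrogen, and a double bond joins the two. In `C[NH:6][CH:2]=O`, a formamide with a methyl group on nitrogen, N6 bears that methyl group and a hydrogen, and C2 bears a hydrogen and a doubly bonded oxygen. Written out, the step is `[H]/[N:7]=[CH:8]\O.C[NH:6][CH:2]=O>>C[NH:6][NH:7][C@H:8](O)[CH:2]=O`. A carbon-carbon bond forms, a nitrogen-nitrogen bond forms, a carbon-nitrogen bond breaks and a carbon-nitrogen double bond becomes a single bond: this pattern the step shares with the other members of its class, steps that start from two molecules, all from a public data set, all recomputed alike. The class takes in which changing bonds share an atom and leaves out all else in a structure; in size the members go up to 10 non-hydrogen atoms.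

Now the atoms of this step. The amide link of the formamide is the one that goes: N6-C2 breaks. C2 bonds to the imine carbon of the partner, so C2-C8 forms. N6 bonds to the imine nitrogen, so N6-N7 forms. C8-N7 drops to a single bond. At the saddle point the reacting atoms form a ring of four atoms. The product is one open chain, a hydrazine unit joined to an aldehyde. N6 now bears N7, and N7 bears N6, C8 and a hydrogen. C8 is a stereocentre with its hydroxyl group, its hydrogen, N7 and C2. C2 is the aldehyde carbon, bonded to C8.

Gas phase, electronic energies, barriers from the separated molecules; the geometries come from B3LYP-D3(BJ)/def2-SVP. This step's barrier is 76.7 kcal/mol at B3LYP-D3(BJ)/def2-SVP and 83.4 kcal/mol at ωB97M-V/def2-TZVP: it moves by +6.7 kcal/mol. That move has a median of +6.7 kcal/mol in its class (44 steps computed alike) and runs from +4.8 kcal/mol to +9.7 kcal/mol in eight of ten: this step lies inside that span. What carries over to a next step computed alike is the barrier at B3LYP-D3(BJ)/def2-SVP plus the class's median, with an allowance of 3.0 kcal/mol, as an estimate of the barrier at ωB97M-V/def2-TZVP: eight of ten or more of the counted steps lay inside. Left as it stands, this step's 76.7 kcal/mol at B3LYP-D3(BJ)/def2-SVP lies 6.7 kcal/mol from its barrier at ωB97M-V/def2-TZVP; once the median is added the distance is 0.0 kcal/mol (the sum: 83.4 kcal/mol): within the allowance. This step is one of the 44 steps counted.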